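`CC(=O)OC[C:1](=[O:9])[CH2:5][Si:3](C)(C)C`

Study notes, structures first. The reacting atoms sit in one stretch of an open chain: a ketone carbon, C1, with its carbonyl oxygen, O9; a methylene carbon, C5, bonded to C1; and a silicon, Si3, on C5, carrying three methyl groups. The remaining neighbour of C1 is a second methylene carbon, and that one bears the acetate ester through the ester's single-bonded oxygen. The reaction as drawn: `CC(=O)OC[C:1](=[O:9])[CH2:5][Si:3](C)(C)C>>CC(=O)OC[C:1]([O:9][Si:3](C)(C)C)=[CH2:5]`. As drawn, from left to right, this step is a 1,3-shift of a silyl group from carbon to oxygen.

So the reactant is a ketone with two different arms, a trimethylsilylmethyl group on one side of C1 and an acetoxymethyl group on the other. Neither molecule has a ring, and the two are isomers. C1 bears no hydrogen on either side of the arrow, and C5 bears two on both sides.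

Four bonds change. Si3-C5 breaks and Si3-O9 forms, which gives the silicon an oxygen neighbour in place of a carbon one, while its three methyl groups stay on it. C1-O9 drops to a single bond, and C5-C1 rises to a double bond.

The product is a silyl enol ether: O9 now bridges C1 and Si3, and C5 is a terminal methylene end, double-bonded to C1. The acetate ester and the methylene carbon that ties it to C1 are drawn alike on both sides of the arrow.

Geometries from B3LYP-D3(BJ)/def2-SVP; on them electronic energies in the gas phase, barriers from the reactant at its lowest located minimum. 38.0 kcal/mol at B3LYP-D3(BJ)/def2-SVP, 35.7 kcal/mol at B3LYP-D3(BJ)/def2-TZVP: this step's barrier moves by -2.3 kcal/mol between the two. Over 118 steps of the class, computed alike, that change has a median of -1.6 kcal/mol; its middle eight tenths run from -2.1 kcal/mol to -1.2 kcal/mol: this step lies under the lower end of that span. A next step of this class computed alike: its barrier at B3LYP-D3(BJ)/def2-SVP plus the class's median, give or take 0.5 kcal/mol, is what to expect at B3LYP-D3(BJ)/def2-TZVP: it held in eight of ten or more of these steps. For this step the sum did not come within the allowance: 36.4 kcal/mol, 0.7 kcal/mol from its barrier at B3LYP-D3(BJ)/def2-TZVP; taken as it is, the barrier at B3LYP-D3(BJ)/def2-SVP misses that at B3LYP-D3(BJ)/def2-TZVP by 2.3 kcal/mol; this step is one of the 118 steps counted.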